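`C[Si](C)(C)C[C:5]1=[CH:10][C@H:7]2[N:6]=[N:2][C@:3]1(C)[N:9]=[N:8]2`

Which bonds have to be made and broken around C3, C7, N8 and N9? Here is the reaction as drawn: `C[Si](C)(C)C[C:5]1=[CH:10][C@H:7]2[N:6]=[N:2][C@:3]1(C)[N:9]=[N:8]2>>C[Si](C)(C)C[c:5]1[c:3](C)[n:2][n:6][cH:7][cH:10]1.[N:8]#[N:9]`. The step drawn here, read from left to right, is a retro-Diels-Alder loss of dinitrogen from the bicyclic adduct of an azine and an alkyne.

What do you have on the left? A bicycle whose two bridgehead carbons, C3 and C7, are joined by three two-atom bridges: N9-N8, N6-N2 and C5-C10, each drawn as a double bond. C3 carries a methyl group and C7 a hydrogen. C10 also has one hydrogen, and C5, the neighbour of C3, holds a trimethylsilylmethyl group.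

What do you have on the right? Two molecules: a pyridazine, whose six-membered ring runs C5, C3, N2, N6, C7, C10, and dinitrogen, made up of N8 and N9.

Which bonds are gone? Two: C3-N9 and N8-C7 break. Which are new? No pair of atoms that is unbonded on the left is bonded on the right. Look instead at the bonds that stay: N9-N8 becomes the triple bond of dinitrogen, and C3-N2, C3-C5, C7-N6 and C7-C10, single on the left, gain double-bond character in the pyridazine. C5-C10 and N6-N2, drawn double on the left, are ring bonds of the pyridazine on the right.

The energies are electronic, in the gas phase; a reaction energy is the difference between the separate, relaxed molecules of the two sides; only the level of the energy changes: the geometries are those of B3LYP-D3(BJ)/def2-SVP. At B3LYP/def2-SVP this step's reaction energy is -65.1 kcal/mol; at B3LYP-D3(BJ)/def2-SVP it is -59.5 kcal/mol, a shift of +5.6 kcal/mol. Over 44 counted steps of this class, the shift has a median of +5.1 kcal/mol, eight of ten from +5.0 kcal/mol to +5.3 kcal/mol; this step is among those counted and lies over that span. For a further step of this class, the reaction energy at B3LYP-D3(BJ)/def2-SVP is estimated as the one at B3LYP/def2-SVP plus 5.1 kcal/mol, allowing 0.2 kcal/mol (how far the span above reaches from its median); the margin is on the shift between the two levels alone, not on how accurate either level is. On this step: -65.1 kcal/mol plus 5.1 kcal/mol gives -60.0 kcal/mol; the calculation at B3LYP-D3(BJ)/def2-SVP has -59.5 kcal/mol; the difference, 0.5 kcal/mol, is outside the margin.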